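Let us start with what is drawn. The diene `C[C:5]1=[CH:1][CH:7]=[CH:9]C1` is a five-membered ring, and its terminus C5 carries a methyl group while the other terminus, C9, carries only hydrogen. In `[CH2:4]=[C:2](Br)C=O` the alkene carbon C2 bears both the bromine and the aldehyde group, and C4 is a plain methylene end. In the product `C[C@:5]12[CH:1]=[CH:7][C@H:9](C1)[CH2:4][C@@:2]2(Br)C=O` C5-C2 forms and C9-C4 forms, so the reacting atoms make a ring of six at the transition state, which is endo with the aldehyde s-cis.

The forecaster reasoned that the ring keeps the diene ready for addition, so that no conformational price would be paid. It reasoned that the aldehyde group should make the alkene a strong acceptor and that the methyl group should help the match. The forecaster thought that joining two substituted carbons would push the barrier up somewhat. The forecaster expected a strongly favourable reaction energy, since two pi bonds would be traded for two sigma bonds.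

Now we need a convention: the level is ωB97M-V/def2-TZVP//B3LYP-D3(BJ)/def2-SVP in the gas phase and the energies are given in electronic energy, unless something else is named; a barrier is counted from the separated molecules. For this saddle point we write down a barrier in electronic energy above the separated molecules at ωB97M-V/def2-TZVP//B3LYP-D3(BJ)/def2-SVP in the gas phase that comes to 8.7 kcal/mol. On the height of the climb, the blind forecast of 13.5 kcal/mol for the barrier in electronic energy above the separated molecules at ωB97M-V/def2-TZVP//B3LYP-D3(BJ)/def2-SVP in the gas phase was 4.8 kcal/mol too high. The blind forecast of -32.0 kcal/mol for the reaction energy in electronic energy between the separate, relaxed molecules of the two sides at ωB97M-V/def2-TZVP//B3LYP-D3(BJ)/def2-SVP in the gas phase was 0.8 kcal/mol too low, which counts as a hit.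

Next we walk through the kinds of energy. Zero-point energy is the vibrational energy that a molecule keeps even in its lowest vibrational state. Including it, we get a barrier in electronic energy with zero-point energy above the separated molecules at ωB97M-V/def2-TZVP//B3LYP-D3(BJ)/def2-SVP in the gas phase that comes to 10.6 kcal/mol. The thermal step leads to a barrier in enthalpy above the separated molecules at ωB97M-V/def2-TZVP//B3LYP-D3(BJ)/def2-SVP in the gas phase that comes to 10.0 kcal/mol. Then comes a barrier in free energy (harmonic, 1 atm) above the separated molecules at ωB97M-V/def2-TZVP//B3LYP-D3(BJ)/def2-SVP in the gas phase that comes to 24.1 kcal/mol. With the other treatment of the low modes we have a barrier in free energy (low modes after Grimme, 1 atm) above the separated molecules at ωB97M-V/def2-TZVP//B3LYP-D3(BJ)/def2-SVP in the gas phase that comes to 24.5 kcal/mol. Changing the standard state leaves us with a barrier in free energy (harmonic, 1 M) above the separated molecules at ωB97M-V/def2-TZVP//B3LYP-D3(BJ)/def2-SVP in the gas phase that comes to 22.2 kcal/mol.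

Finally we keep the geometries and change the level: on the geometries optimised at B3LYP-D3(BJ)/def2-SVP, the saddle point's and those of the minima on both sides, the barrier in electronic energy above the separated molecules in the gas phase comes to 0.9 kcal/mol at B3LYP-D3(BJ)/def2-SVP, 11.8 kcal/mol at B3LYP/6-31G(d), 5.2 kcal/mol at ωB97X-D/def2-SVP, 9.2 kcal/mol at ωB97X-D/def2-TZVP and 8.7 kcal/mol at ωB97M-V/def2-TZVP.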